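`COC[C:9]1=[CH:7][C@@:6]2(C)[N:11]=[N:3][C@@H:8]1[N:10]=[N:5]2`

A: C6 carries a methyl group and C8 a hydrogen, and C9, next to C8, bears the methoxymethyl group. Two azo bridges span C6 and C8, one through N5 and N10, the other through N11 and N3. The third bridge runs through C7 and C9, joined by a double bond.

B: What is the reaction as drawn?

A: The reaction is `COC[C:9]1=[CH:7][C@@:6]2(C)[N:11]=[N:3][C@@H:8]1[N:10]=[N:5]2>>COC[c:9]1[cH:8][n:3][n:11][c:6](C)[cH:7]1.[N:10]#[N:5]`.

B: Which bonds go?

A: C6-N5 and N10-C8 break. N5 and N10 leave as `N#N`. What remains is `COCc1cnnc(C)c1`, a six-membered ring with two neighbouring nitrogens. The step drawn here, read from left to right, is a retro-Diels-Alder loss of dinitrogen from the bicyclic adduct of an azine and an alkyne.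

B: What did the forecaster make of this from the structures alone?

A: The forecaster reasoned that a bicycle with two weak azo linkages would gain a great deal by giving that ring and dinitrogen. With so large a driving force the transition state should come early, and the barrier should be low.

B: Would the two bridgeheads behave alike?

A: The forecaster reasoned that the fully substituted C6 could better carry partial radical or positive character. It expected C6-N5 to change before N10-C8. That difference should be mild, so the forecaster expected a single stage through one transition state.

B: Then let us walk the path. What are the terms?

A: Barriers are counted from the minimum at the reactant end of the path; unless something else is named they are given in electronic energy, in the gas phase, at B3LYP-D3(BJ)/def2-SVP. The bond orders are of Wiberg's kind, in the IAO basis and the charges are IAO charges.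

B: Where do C6-N5 and N10-C8 stand near the start of the stretch?

A: At 1% of the stretch of the path in which the bonds change the electronic energy at B3LYP-D3(BJ)/def2-SVP in the gas phase is 0.3 kcal/mol above the minimum at the reactant end of the path, with C6-N5 at 1.58 Å (bond order 0.84), N10-C8 at 1.56 Å (0.87).

B: Where does the transition state lie?

A: The transition state lies at 14% of the stretch of the path in which the bonds change. As for its position, the blind forecast that the transition state would be early holds: judged by how far the bond changes have come at the transition state, 23% on average (under 40% early, over 60% late), the transition state is early; the per cent of the stretch says where it lies on the way, which is another measure.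

B: And how high is it?

A: The climb comes out as a 2.1 kcal/mol barrier in electronic energy above the minimum at the reactant end of the path at ωB97M-V/def2-TZVP//B3LYP-D3(BJ)/def2-SVP in the gas phase. Beside it stands a 1.1 kcal/mol barrier in electronic energy above the minimum at the reactant end of the path at B3LYP-D3(BJ)/def2-SVP in the gas phase. The blind forecast of 12.0 kcal/mol for the barrier in electronic energy above the minimum at the reactant end of the path at B3LYP-D3(BJ)/def2-SVP in the gas phase was 10.9 kcal/mol too high.

B: Do C6-N5 and N10-C8 change together or one after the other?

A: The blind forecast that C6-N5 would change before N10-C8 along the path does not hold: along the path C6-N5 and N10-C8 change together. C6-N5 and N10-C8 are about equally far along at the transition state.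

B: And the shape of the whole path?

A: The blind forecast that the path would run in one stage holds: the path runs in one stage.

B: Where do C6-N5 and N10-C8 stand further on?

A: At 52% of the stretch of the path in which the bonds change the electronic energy at B3LYP-D3(BJ)/def2-SVP in the gas phase is 15.6 kcal/mol below the minimum at the reactant end of the path, with C6-N5 at 2.05 Å (bond order 0.23), N10-C8 at 2.03 Å (0.25). The point at 52% of that stretch is not the path's end: its energy stands 45.8 kcal/mol above the minimum at the product end of the path. The calculation gives a reaction energy of -61.4 kcal/mol in electronic energy between the minima at the two ends of the path at B3LYP-D3(BJ)/def2-SVP in the gas phase.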